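Of the two bonds this step must make, does one run ahead of the other, and if so, which?

Start from the drawing: `CC(C)(c1ccc(Cl)cc1)[C:7]#[CH:5].C[B:4](Cl)[Cl:6]>>CC(C)(c1ccc(Cl)cc1)/[C:7](=[CH:5]/[Cl:6])[B:4](C)Cl`.

The step drawn here, read from left to right, is a haloboration of an alkyne, boron and the halogen adding to one side over four centres.

Partner A is `[CH:5]#[C:7]C(C)(C)c1ccc(Cl)cc1`, which bears C5 and C7, and partner B is `C[B:4](Cl)[Cl:6]`, which bears B4 and Cl6.

Read the structures atom by atom. C7 carries a carbon with two methyl groups and a para-chlorophenyl ring, while C5 carries a hydrogen. B4 holds a methyl group and two chlorines, and one of those chlorines is Cl6. In the product, boron sits on the substituted carbon C7 and Cl6 sits on C5. The drawing asks for three changes: C7-B4 forms, C5-Cl6 forms and B4-Cl6 breaks. C7-C5 is drawn triple on the left and double on the right.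

Nothing in the drawing tells us how these events are spaced. Is there a resting point on the way, some intermediate with boron on C7 and the chlorine still on boron? The path runs in one stage. That leaves one saddle point to examine, and everything now depends on what it looks like.

By bond order is meant the Wiberg bond order in the IAO basis, by charge the IAO charge, at B3LYP-D3(BJ)/def2-SVP.

What are the distances at this saddle point? The optimised structure has C7-B4 at 1.74 Å and C5-Cl6 at 2.45 Å and B4-Cl6 at 1.97 Å at the transition state. Distances between different pairs of atoms still leave the opening question unsettled, so what has to be known is how far each bond has travelled towards its final order. C7-B4 has covered 62% of the way to its product bond order, while C5-Cl6 has covered 22% of the way to its product bond order. For the bond that must break, B4-Cl6 has covered 36% of the way to its product bond order. Where does that place the saddle point as a whole? The three forming and breaking bonds have made 40% of their change in bond order on average, and the transition state is central.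

Now the opening question can be answered. Along the path C5-Cl6 lags behind C7-B4. And does the chlorine loosen from boron in time with its arrival at carbon? Along the path C5-Cl6 and B4-Cl6 change together.

Which partner supplies the electrons? Partner A has given up 0.30 e of charge at the transition state, and partner B has taken up 0.30 e of charge at the transition state. Do the frontier orbitals point the same way? The gap from the HOMO of partner A to the LUMO of partner B at B3LYP-D3(BJ)/def2-SVP, 5.5 eV, is smaller than the gap from the HOMO of partner B to the LUMO of partner A at B3LYP-D3(BJ)/def2-SVP, 7.8 eV. And what happens at C5, the carbon that must receive the chlorine? The calculation has C5 with a charge of -0.24 e at the reactant end of the path and C5 with a charge of -0.01 e at the transition state.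

Only now does the height of the barrier come into question. Unless something else is named, an energy here is an electronic energy at ωB97M-V/def2-TZVP on geometries from B3LYP-D3(BJ)/def2-SVP in the gas phase and a barrier is counted from the separated molecules. The climb comes out as an 18.9 kcal/mol barrier at ωB97M-V/def2-TZVP//B3LYP-D3(BJ)/def2-SVP in the gas phase, in electronic energy, above the separated molecules.

What does it cost to bend each partner into shape? The electronic distortion energy of partner A at B3LYP-D3(BJ)/def2-SVP in the gas phase, 17.1 kcal/mol, is smaller than that of partner B, 29.4 kcal/mol. Does the attraction between the bent partners pay for this? The 17.1 kcal/mol of electronic energy to distort partner A, the 29.4 kcal/mol of electronic energy to distort partner B and the electronic interaction energy of -31.5 kcal/mol between them add up to the barrier of 15.0 kcal/mol in electronic energy above the separated molecules at B3LYP-D3(BJ)/def2-SVP in the gas phase.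

Where does the step end? It closes with a -13.7 kcal/mol reaction energy at ωB97M-V/def2-TZVP//B3LYP-D3(BJ)/def2-SVP in the gas phase, in electronic energy, between the separate, relaxed molecules of the two sides.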